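`O=[S@@:9]1[O:3][CH2:7][CH:2]=[CH:4][C@@H:8]1c1c(F)c(F)c(F)c(F)c1F>>O=[S:9]=[O:3].Fc1c(F)c(F)c(/[CH:8]=[CH:4]\[CH:2]=[CH2:7])c(F)c1F`

`CC(=O)c1ccc([C@@H:8]2[CH:4]=[CH:2][CH2:7][O:3][S@@:9]2=O)cc1>>CC(=O)c1ccc(/[CH:8]=[CH:4]\[CH:2]=[CH2:7])cc1.O=[S:9]=[O:3]`

The two reactions shown share their class: either one, taken from left to right as drawn, is a retro-hetero-Diels-Alder loss of sulfur dioxide from a sultine to a diene.

In the pentafluorophenyl member and the 4-acetylphenyl member alike, the left-hand side is one molecule, a sultine whose six-membered ring runs from S9 through O3, C7, C2, C4 and C8 back to S9. S9 carries a second oxygen outside the ring, and the ring's carbon-carbon double bond joins C2 and C4. The right-hand side of each member holds two molecules: sulfur dioxide, made up of S9, O3 and that second oxygen, and an open-chain diene with the carbon backbone C8, C4, C2, C7. The same bonds change in both members. C8-S9 and C7-O3 are gone, and the ring is gone with them. C8-C4 rises to a double bond, as do C2-C7 and O3-S9, while C4-C2 drops to a single bond. The one group that is changed is the aryl group on C8. In the pentafluorophenyl member it is a benzene ring carrying five fluorine atoms; in the 4-acetylphenyl member it is a benzene ring carrying an acetyl group. That acetyl group lies further off, on the ring carbon opposite the one joined to C8. On each side of both reactions the aryl group sits directly on C8, an atom whose bonds change: on the left-hand side C8 is bonded to S9, and on the right-hand side C8 is a terminal carbon of the diene.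

For both members the reaction energy is taken between the separate, relaxed molecules of the two sides, right-hand side less left-hand side; lower means further towards the negative; at 1.0 kcal/mol or less apart, two reaction energies are too close to call; only the medium changes; the reaction energies stay electronic and at B3LYP-D3(BJ)/def2-SVP; the structures of reactants and products were optimised once, in the gas phase, and both media use them.

In the gas phase the pentafluorophenyl member shows a reaction energy of 12.5 kcal/mol, the 4-acetylphenyl member one of 14.4 kcal/mol: a difference of 1.9 kcal/mol, and the pentafluorophenyl member lies lower.

In a conductor-like polarizable continuum model of toluene, 12.6 kcal/mol is computed as the reaction energy of the pentafluorophenyl member, 14.3 kcal/mol as that of the 4-acetylphenyl member: the pentafluorophenyl member is lower in reaction energy by 1.7 kcal/mol.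

Run the 4-acetylphenyl member's reaction forwards and the pentafluorophenyl member's backwards, on paper: the energy of that exchange is the 4-acetylphenyl member's reaction energy less the pentafluorophenyl member's.

The shifts from the gas phase to the conductor-like model of toluene are +0.1 kcal/mol (the pentafluorophenyl member) and -0.1 kcal/mol (the 4-acetylphenyl member); that takes the difference from +1.9 kcal/mol to +1.7 kcal/mol: a change of 0.2 kcal/mol.

For this class the count runs over 240 pairs, which draw on 221 reactions: a pair's difference changes by a median of 0.2 kcal/mol, against 0.3 kcal/mol for a reaction energy alone, both as sizes; in eight pairs out of ten the change is 0.4 kcal/mol or less; a lower member can be named in the gas phase in 132 pairs: in the conductor-like model of toluene the same member is lower in 125, the other in none, and the call is too close in 7; that count includes this pair.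

On a further pair from this class, take the difference as it stands in the gas phase and use that value in the conductor-like model of toluene: eight pairs out of ten stay within 0.4 kcal/mol; in 125 of the 132 ranked pairs the lower member stays the same; the 0.2 kcal/mol of a difference compares with 0.3 kcal/mol for a reaction energy on its own: larger, though not double; agreement between the two settings is counted; the accuracy of the continuum model is a separate matter.

This pair: a change of 0.2 kcal/mol in the difference, within the 0.4 kcal/mol that covers eight pairs in ten; in the gas phase as in the conductor-like model of toluene, the lower reaction energy belongs to the pentafluorophenyl member.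

How often such an estimate holds was counted on some computed cases of the class; for further cases it may hold less often.

Oxidised sulfur needs a larger basis than def2-SVP. With the geometries unchanged, a better level, ωB97M-V/def2-TZVP, gives gas-phase reaction energies of +6.4 kcal/mol for the pentafluorophenyl member and +8.7 kcal/mol for the 4-acetylphenyl member.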